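`CS[C@@H]1C[C@:9]2(c3ccccc3)[N:8]=[CH:2][C@H:3]1[N:4]=[N:6]2>>CS[C@@H]1C[C:9](c2ccccc2)=[N:8][CH:2]=[CH:3]1.[N:4]#[N:6]`

`CS[C@@H]1C[C@:9]2(C)[N:8]=[CH:2][C@H:3]1[N:4]=[N:6]2>>CS[C@@H]1C[C:9](C)=[N:8][CH:2]=[CH:3]1.[N:4]#[N:6]`

The two reactions drawn here belong to one class: read from left to right, each is a retro-Diels-Alder loss of dinitrogen from the bridged adduct of an azine and an alkene or allene.

One swap separates the two structures: the group on C9 is phenyl in the phenyl member and methyl in the methyl member, and every other atom is drawn alike. Note to self on the skeleton, the same in both: a bicycle with bridgeheads C9 and C3, tied by three two-atom bridges. One bridge is N8 and C2, double-bonded to each other. The second is N6 and N4, also double-bonded to each other. The third is all carbon: a methylene on C9, then a ring carbon on C3 that carries a methylsulfanyl group. C9 holds N8, N6, the methylene and the varied group, and has no hydrogen; C3 holds N4, C2, the sulfur-bearing carbon and one hydrogen.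

Bonds, told once for both members: C9-N6 breaks and N4-C3 breaks. No bond forms between atoms that were apart. N6-N4 is drawn double on the left and triple on the right, C9-N8 rises to a double bond, C3-C2 rises to a double bond, and C2-N8 drops to a single bond. The varied group sits directly on a reacting atom: C9 loses its bond to N6. No bond inside the group changes.

Products: dinitrogen from N4 and N6, plus a monocycle with six ring atoms, one of them nitrogen. Going round it: C9, N8, C2, C3, the sulfur-bearing carbon, the methylene, with phenyl or methyl still on C9.

One set of geometries, from the gas phase, serves both media; the numbers compared are electronic energies at B3LYP-D3(BJ)/def2-SVP; the zero of both barriers is the reactant at its lowest located minimum; two barriers that lie 1.0 kcal/mol or less apart count as too close to call.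

In the gas phase, the phenyl member has a barrier of 5.3 kcal/mol and the methyl member one of 6.0 kcal/mol; with 0.7 kcal/mol between the two, the barriers are too close to call.

The phenyl member comes to a barrier of 6.6 kcal/mol in a conductor-like polarizable continuum model of acetonitrile, the methyl member to one of 7.9 kcal/mol; between the two lies a gap of 1.3 kcal/mol, the phenyl member being the lower.

The change from the gas phase to the conductor-like model of acetonitrile moves the phenyl member's barrier by +1.3 kcal/mol and the methyl member's by +1.9 kcal/mol; the gap between the two, counted as the methyl member's barrier less the phenyl member's, changes from +0.7 kcal/mol to +1.3 kcal/mol, by 0.6 kcal/mol.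

Across 416 counted pairs of 385 reactions in this class, the sizes of the moves have these medians: 1.7 kcal/mol for a barrier, 0.1 kcal/mol for a gap; for eight of ten gaps the move is 0.3 kcal/mol or less; of the 71 pairs with a called gap in the gas phase the order is the same in the conductor-like model of acetonitrile for 44, the other way round for none and too close to call for 27; this pair is one of those counted.

Turning to a further pair of the class, the gap in the gas phase stands for the gap in the conductor-like model of acetonitrile, give or take 0.3 kcal/mol in eight cases of ten; a barrier by itself moves by 1.7 kcal/mol in the median, at least twice as far as a gap (0.1 kcal/mol); these numbers leave aside how near the continuum model comes to the truth.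

The gap of this pair moves by 0.6 kcal/mol, which lies beyond the 0.3 kcal/mol that covers eight cases of ten; too close to call in the gas phase, the pair's order is called in the conductor-like model of acetonitrile: the phenyl member has the lower barrier.

How often such an estimate holds was counted on some computed cases of the class; for further cases it may hold less often.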